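Which bonds change in `CCC[n:9]1[n:2][n:7][c:1](C)[n:3]1>>CCC[N-:9][N+:3]#[C:1]C.[N:2]#[N:7]`, and how high is the barrier of this step?

The step drawn here, read from left to right, is a loss of dinitrogen from a 2,5-disubstituted tetrazole to a nitrile imine.

Start with the bonds that break: C1-N7 and N9-N2. No bond appears between atoms that were unconnected in the reactant. The other two bonds that change already exist in the ring, C1-N3 and N2-N7.

Now the reactant, `CCC[n:9]1[n:2][n:7][c:1](C)[n:3]1`. It is a ring of five atoms, four nitrogens and one carbon. Going round it, N9 is joined to N2, N2 to N7, N7 to C1, C1 to N3, and N3 back to N9. N9 carries a propyl group and C1 carries a methyl group. N2, N7 and N3 carry no substituent and are bonded to their two ring neighbours alone. The molecule is drawn with no formal charge.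

Cutting C1-N7 and N9-N2 opens the ring at two places, and its atoms part into two fragments. One fragment is N2 and N7, joined to each other and to nothing else: this is dinitrogen, `[N:2]#[N:7]`, with N2-N7 drawn as a triple bond. The other fragment is the open chain `C[C:1]#[N+:3][N-:9]CCC`, which holds N9, N3 and C1 in that sequence. In it C1-N3 is drawn as a triple bond, and C1 bears the methyl group. N3 bears the formal positive charge. N9 bears the formal negative charge beside its propyl group.

Counted from the minimum at the reactant end of the path: electronic energies, gas phase, geometries from B3LYP-D3(BJ)/def2-SVP throughout. Between B3LYP-D3(BJ)/def2-SVP and B3LYP-D3(BJ)/def2-TZVP this step's barrier moves by -3.3 kcal/mol: from 44.8 kcal/mol to 41.5 kcal/mol. That move has a median of -3.4 kcal/mol in its class (40 steps computed alike) and runs from -3.6 kcal/mol to -3.3 kcal/mol in eight of ten: this step lies at the upper edge of that span. A next step of this class computed alike: its barrier at B3LYP-D3(BJ)/def2-SVP plus the class's median, give or take 0.2 kcal/mol, is what to expect at B3LYP-D3(BJ)/def2-TZVP: it held in eight of ten or more of these steps. This step's own sum, 41.4 kcal/mol, misses its barrier at B3LYP-D3(BJ)/def2-TZVP by 0.1 kcal/mol: within the allowance.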